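The groups on the reacting atoms can be read straight from the drawn reaction, `[BH3-:9][NH3+:4].C1COC([CH:5]=[O:3])O1>>[BH2:9][NH2:4].C1COC([CH2:5][OH:3])O1`. As drawn, from left to right, this step is a transfer of two hydrogens from an amine borane to a carbonyl group.

The amine borane is a single boron-nitrogen unit. B9 and N4 are joined to each other, B9 carries three hydrogens, among them H9, and N4 carries three hydrogens, among them H4. Boron bears a formal negative charge and nitrogen a formal positive charge, and neither atom carries carbon or any other heavy atom. The second molecule is an aldehyde. Its carbonyl carbon C5 carries one hydrogen and a double bond to O3, and its remaining bond runs to a ring carbon. That ring is a dioxolane of five atoms, three carbons and two oxygens. The ring carbon attached to C5 stands between the two ring oxygens and carries one hydrogen. O3 is bonded to C5 alone.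

Two bonds form between the molecules' reacting atoms: H9-C5 joins the hydrogen from boron to the carbonyl carbon, and H4-O3 joins the hydrogen from nitrogen to the carbonyl oxygen. Two bonds break, B9-H9 and H4-N4, and C5-O3 drops to a single bond. In the one product, C5 bears two hydrogens and the hydroxyl oxygen O3 bears the former H4, which makes a primary alcohol on the same dioxolane ring. In the other, B9 and N4 each bear two hydrogens, and the formal charges are gone.

On geometries from B3LYP-D3(BJ)/def2-SVP throughout: electronic energies in the gas phase, with barriers from the complex of the two partners. At B3LYP/def2-SVP the saddle point lies 1.2 kcal/mol below the separated molecules and above the complex to which they first bind, 9.7 kcal/mol below them: the barriers here count from that complex. Keep basis-set superposition in mind: with a double-zeta basis, partners that sit close use each other's basis functions, so the complex and the saddle point both come out a few kcal/mol too low relative to the separated molecules. Between B3LYP/def2-SVP and B3LYP-D3(BJ)/def2-SVP this step's barrier moves by -0.6 kcal/mol: from 8.5 kcal/mol to 7.9 kcal/mol. Over 155 steps of the class, computed alike, that change has a median of -1.3 kcal/mol; its middle eight tenths run from -2.3 kcal/mol to -0.7 kcal/mol: this step lies over the upper end of that span. Add the class's median to a barrier at B3LYP/def2-SVP: in eight of ten or more of these steps the sum lay within 1.0 kcal/mol of the barrier at B3LYP-D3(BJ)/def2-SVP; on a next step of the class allow for as much. This step's own sum, 7.2 kcal/mol, misses its barrier at B3LYP-D3(BJ)/def2-SVP by 0.7 kcal/mol: within the allowance; the allowance is the longer of the span's two sides, so a step beyond the span's nearer end can still lie within the allowance; without the median added the miss is 0.6 kcal/mol; this step is one of the 155 steps counted.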